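Question: for the cycloaddition `CC[C:1]1=[CH:8][CH:9]=[CH:7]C1.N#C[C:3]#[CH:2]>>CC[C@:1]12C[C@H:7]([CH:9]=[CH:8]1)[CH:2]=[C:3]2C#N`, what does the phrase "the barrier" stand for, and how many correct values does one saddle point carry?

Answer. Two bonds have to be made: C1-C3 forms and C7-C2 forms. None is broken outright. In the ring of `CC[C:1]1=[CH:8][CH:9]=[CH:7]C1`, C1-C8 drops to a single bond and C9-C7 drops to a single bond, while C8-C9 rises to a double bond. In `[CH:2]#[C:3]C#N`, the triple bond C3-C2 is drawn as a double bond in the product `CC[C@:1]12[CH:8]=[CH:9][C@H:7]([CH:2]=[C:3]1C#N)C2`. C1 bears the ethyl group and C3 bears the cyano group, and these two atoms become neighbours. At the saddle point the reacting atoms form a ring of six atoms.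

How high is the climb to that ring? Which kind of energy is meant, and from which starting point is it counted? A convention has to be fixed at this point: barriers are counted from the separated molecules; unless something else is named they are given in electronic energy, in the gas phase, at ωB97M-V/def2-TZVP//B3LYP-D3(BJ)/def2-SVP. Under this convention the calculation finds a 16.0 kcal/mol barrier in electronic energy above the separated molecules at ωB97M-V/def2-TZVP//B3LYP-D3(BJ)/def2-SVP in the gas phase.

Now the kind of energy is varied, one correction at a time. Zero-point energy is the vibrational energy that a molecule keeps even in its lowest vibrational state. Including it leads to a 17.3 kcal/mol barrier in electronic energy with zero-point energy above the separated molecules at ωB97M-V/def2-TZVP//B3LYP-D3(BJ)/def2-SVP in the gas phase. What does the thermal correction to enthalpy do? The computed value is a 16.6 kcal/mol barrier in enthalpy above the separated molecules at ωB97M-V/def2-TZVP//B3LYP-D3(BJ)/def2-SVP in the gas phase. How does the free energy compare? As for the size of this change, going from electronic energy to free energy (harmonic, 1 atm) at B3LYP-D3(BJ)/def2-SVP in the gas phase raises the barrier, counted from the separated molecules, by 12.3 kcal/mol. The saddle point then stands at a 28.3 kcal/mol barrier in free energy (harmonic, 1 atm) above the separated molecules at ωB97M-V/def2-TZVP//B3LYP-D3(BJ)/def2-SVP in the gas phase. The low vibrational modes can be treated differently, and this treatment yields a 28.8 kcal/mol barrier in free energy (low modes after Grimme, 1 atm) above the separated molecules at ωB97M-V/def2-TZVP//B3LYP-D3(BJ)/def2-SVP in the gas phase. The standard state is the remaining choice within the kinds of energy, and with the other one the result is a 26.9 kcal/mol barrier in free energy (low modes after Grimme, 1 M) above the separated molecules at ωB97M-V/def2-TZVP//B3LYP-D3(BJ)/def2-SVP in the gas phase.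

Next comes the starting point of the count. Do the two molecules meet before they reach the saddle point, and what does the climb amount to when it begins at that meeting? How much does the choice of zero matter? The optimised structures lead to a 19.7 kcal/mol barrier in electronic energy above the complex of the two partners at ωB97M-V/def2-TZVP//B3LYP-D3(BJ)/def2-SVP in the gas phase. With the treatment of the low modes and the same zero, the climb comes out as a 22.3 kcal/mol barrier in free energy (low modes after Grimme, 1 atm) above the complex of the two partners at ωB97M-V/def2-TZVP//B3LYP-D3(BJ)/def2-SVP in the gas phase. How far apart do the two zeros lie at the level of the geometries? There, counted from the complex of the two partners the barrier in electronic energy at B3LYP-D3(BJ)/def2-SVP in the gas phase is 5.3 kcal/mol higher than counted from the separated molecules. One caution: in a basis of this size each partner borrows the other's basis functions once the two are close, which lowers the complex and the transition state by a few kcal/mol against the separated molecules (basis-set superposition).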